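`COC(=O)OC[C@@:1]1([Cl:2])[N:6]=[N:8]1`

Notes to self on this step. C1 carries the chlorine Cl2 and a methylene group, and that methylene is tied through an oxygen to a methyl carbonate, whose carbonyl carbon has a methoxy group on its other side. The remaining two bonds of C1 go to N6 and N8, and the reaction as drawn is `COC(=O)OC[C@@:1]1([Cl:2])[N:6]=[N:8]1>>COC(=O)OC[C:1][Cl:2].[N:6]#[N:8]`. As drawn, from left to right, this step is a loss of dinitrogen from a diazirine to a carbene. The reactant has a three-membered ring made of C1, N6 and N8, with a double bond drawn between the two nitrogens. C1 is the one carbon in that ring. Neither nitrogen carries a substituent, and no formal charge is drawn on any atom. Two bonds break: C1-N6 and C1-N8. N6-N8 rises to a triple bond, and this pair of atoms leaves as dinitrogen, a separate molecule. The other product is the carbene, in which C1 has two neighbours: Cl2 and the methylene carbon. Two bonds separate C1 from the oxygen on that methylene.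

Barriers are told in electronic energy, at B3LYP-D3(BJ)/def2-SVP; barriers are heights above the reactant at its lowest located minimum; the structures are the gas-phase ones throughout, and a solvent model is laid on them in single-point calculations. From a conductor-like polarizable continuum model of acetonitrile to the SMD (solvation model based on density) continuum model of acetonitrile this step's barrier goes from 31.7 kcal/mol to 32.9 kcal/mol; the shift with the change of model is +1.2 kcal/mol. Looking at all 105 counted steps of this class, a median shift of +0.6 kcal/mol is found, and a span of +0.1 kcal/mol to +1.0 kcal/mol for eight of ten; this step is one of the counted; it lies above that span. As for a further step of this class, its barrier in the conductor-like model of acetonitrile plus 0.6 kcal/mol stands for the one in the SMD model of acetonitrile, in most cases within 0.5 kcal/mol (so far does the span reach from its median); the margin speaks of the shift alone and leaves open whether either model is right; more than half of the median shift is margin here (0.5 kcal/mol of 0.6 kcal/mol): the direction carries to a further step, the size much less so. For the step at hand, 31.7 kcal/mol plus 0.6 kcal/mol gives 32.3 kcal/mol, beside 32.9 kcal/mol computed in the SMD model of acetonitrile, so that 0.6 kcal/mol lies between the two, outside the margin; had nothing been added, 1.2 kcal/mol would lie between the two.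

How often such an estimate holds was counted on some computed cases of the class; for further cases it may hold less often.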